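Groups at the reacting atoms, read straight from the drawing: `[CH3:9][OH:1].N#Cc1ccc(C[CH:5]=[O:8])cc1>>[CH2:9]=[O:1].N#Cc1ccc(C[CH2:5][OH:8])cc1`. C9 is the carbon of methanol, `[CH3:9][OH:1]`. It carries three hydrogens, H9 among them, and it is bonded to O1, which carries H1. So the methanol side offers one hydrogen on carbon and one on oxygen, and C9 has only hydrogens and O1 around it. C5 is the carbonyl carbon of the aldehyde `N#Cc1ccc(C[CH:5]=[O:8])cc1`. It carries one hydrogen, is double-bonded to O8, and has a methylene group as its one carbon neighbour. That methylene joins C5 to a benzene ring, and the ring bears a cyano group para to the methylene. On the right-hand side stand formaldehyde, `C=O`, and the primary alcohol `N#Cc1ccc(CCO)cc1`.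

The step drawn here, read from left to right, is an uncatalysed transfer of two hydrogens from an alcohol to a carbonyl group.

Now the bonds, atom by atom. Two bonds form in this step and two break. H9 starts on C9 and ends on C5: H9-C9 breaks and H9-C5 forms. H1 starts on O1 and ends on O8: O1-H1 breaks and H1-O8 forms. So the hydrogen taken from carbon goes to carbon, and the hydrogen taken from oxygen goes to oxygen. Both come from the methanol side and both end up on the aldehyde side.

The two carbon-oxygen bonds change in opposite directions. C9-O1 rises to a double bond, and methanol ends as formaldehyde. C5-O8 drops to a single bond, and O8 ends as the hydroxyl oxygen of the alcohol, carrying the former H1. C5 now bears two hydrogens, the former H9 and the one it started with, and the chain from the ring reads methylene, then C5, then O8.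

The remaining atoms keep their bonds as drawn. The two hydrogens on C9 other than H9 stay there and become the hydrogens of formaldehyde. The methylene next to C5, the benzene ring and the cyano group come through the step unchanged in connectivity. All four species are neutral as drawn.

A bond's progress is the share made of its change in Wiberg bond order from end to end of the path; the energies, electronic, in the gas phase, at B3LYP-D3(BJ)/def2-SVP, count from the complex of the two partners. 30.5 kcal/mol is the barrier, +2.3 kcal/mol the reaction energy. The saddle point in numbers: H9-C5 1.34 Å (bond order 0.47), H1-O8 1.19 Å (bond order 0.43), H9-C9 1.36 Å (bond order 0.46) and O1-H1 1.19 Å (bond order 0.44). The 40 steps of its class, computed alike, have a median of 51% for how far the four forming and breaking bonds have come at the saddle point, and eight of ten lie between 47% and 54%; here it is 51% on the mean: this step lies inside that span. These steps split at their median reaction energy, +5.8 kcal/mol: the less uphill half has its saddle points at a median of 50%, the other half at 53%: in this class the bonds have come less far at the saddle points of the less uphill steps; this step is of the less uphill half. Beside two other classes computed alike, from the most downhill on, each with its median reaction energy and the median of how far the bonds have come at its saddle points: a [4+2] cycloaddition of an alpha-oxoketene with an alkyne to a 4H-pyran-4-one, 102 steps: -58.8 kcal/mol, 24%; a Diels-Alder reaction of a 2-pyrone with an alkene, 32 steps: -13.6 kcal/mol, 40%; this step's class, 40 steps: +5.8 kcal/mol, 51%. Eight of ten or more of the steps of this step's class keep within 4 points of its median; allow for as much on a next step of the class; less far the less uphill that next step is. At the more reliable ωB97M-V/def2-TZVP the median reaction energy for the Diels-Alder reaction of a 2-pyrone with an alkene would be about -21 kcal/mol in place of -13.6 kcal/mol.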